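How high is the barrier of the step below, how long is the breaking bond at its transition state, and where on the path does that transition state stand?

The forecaster had the drawn structures, the bonds that change, the level and the medium before it, and it saw no number of the calculation. The step, as drawn, is `COC(=O)OC1(OC(=O)OC)C[C:1]([C:8](=[O:7])[O-:5])([N+:3](=[O:4])[O-:10])C1>>COC(=O)OC1(OC(=O)OC)C[C:1](=[N+:3]([O-:4])[O-:10])C1.[C:8](=[O:7])=[O:5]`. As drawn, from left to right, this step is a loss of carbon dioxide from a nitroacetate anion.

The structures can be read directly. The reactant `COC(=O)OC1(OC(=O)OC)C[C:1]([C:8](=[O:7])[O-:5])([N+:3](=[O:4])[O-:10])C1` is built on a four-membered carbon ring. One ring carbon bears two carbonate ester groups, and the ring carbon across from it bears a nitro group and a carboxylate group. That second carbon is C1. Its carboxylate carbon is C8, with the oxygens O5 and O7, and its nitro nitrogen is N3, with the oxygens O4 and O10. As drawn, C8-C1 breaks. The right-hand side shows `[O:7]=[C:8]=[O:5]` and the ring compound `COC(=O)OC1(OC(=O)OC)C[C:1](=[N+:3]([O-:4])[O-:10])C1`. In that drawing C1-N3 rises to a double bond, N3-O4 drops to a single bond, and O5-C8 rises to a double bond.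

The forecaster reasoned that C8-C1 would break heterolytically, with the electron pair left on C1 passing onto the nitro group. It judged the nitro group to be about as good an acceptor as one could find. The forecaster also expected a cost from the well-solvated carboxylate oxygens, as electron density moved away onto the nitro oxygens. The forecaster concluded that the barrier would lie at the lower middle of the range it assumed for carboxylates with such a group. For the transition state, the forecaster expected the breaking bond to stretch before conjugation with the nitro group developed. It pictured the carbon dioxide fragment becoming linear and the nitro group rotating into conjugation. The forecaster concluded that such a stretch, with unbound products at the end of it, would mark a central transition state.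

For the energies of this step, what follows is free energy (low modes after Grimme, 1 atm) at ωB97M-V/def2-TZVP on geometries from B3LYP-D3(BJ)/ma-def2-SVP (with p functions on hydrogen) in a conductor-like polarizable continuum model of water, with each barrier counted from the reactant at its lowest located minimum, wherever nothing else is named; the geometries were optimised in that medium too. The part played by the continuum medium comes into view in electronic energy. Going from the gas phase to a conductor-like polarizable continuum model of water at B3LYP-D3(BJ)/ma-def2-SVP (with p functions on hydrogen), both on the geometries optimised in a conductor-like polarizable continuum model of water, in electronic energy, raises the barrier, counted from the reactant at its lowest located minimum, by 7.4 kcal/mol. Two further media enter the same comparison: going from the gas phase to a conductor-like polarizable continuum model of dichloromethane at B3LYP-D3(BJ)/ma-def2-SVP (with p functions on hydrogen), both on the geometries optimised in a conductor-like polarizable continuum model of water, in electronic energy, raises the barrier, counted from the reactant at its lowest located minimum, by 6.7 kcal/mol, and going from the gas phase to a conductor-like polarizable continuum model of acetonitrile at B3LYP-D3(BJ)/ma-def2-SVP (with p functions on hydrogen), both on the geometries optimised in a conductor-like polarizable continuum model of water, in electronic energy, raises the barrier, counted from the reactant at its lowest located minimum, by 7.3 kcal/mol.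

The next question is the barrier across the density functionals. On the geometries optimised at B3LYP-D3(BJ)/ma-def2-SVP (with p functions on hydrogen), the saddle point's and those of the minima on both sides, the barrier in free energy (low modes after Grimme, 1 atm) above the reactant at its lowest located minimum in a conductor-like polarizable continuum model of water comes to 15.3 kcal/mol at B3LYP-D3(BJ)/ma-def2-SVP (with p functions on hydrogen), 13.7 kcal/mol at B3LYP-D3(BJ)/def2-TZVP, 18.8 kcal/mol at M06-2X/def2-TZVP, 18.4 kcal/mol at ωB97X-D/def2-TZVP and 20.2 kcal/mol at ωB97M-V/def2-TZVP. The blind forecast of 24.0 kcal/mol for the barrier in free energy (low modes after Grimme, 1 atm) above the reactant at its lowest located minimum at ωB97M-V/def2-TZVP//B3LYP-D3(BJ)/ma-def2-SVP (with p functions on hydrogen) in a conductor-like polarizable continuum model of water came out 3.8 kcal/mol too high.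

Between the two ends of the step the calculation places a reaction energy that comes to 3.5 kcal/mol in free energy (low modes after Grimme, 1 atm) between the separate, relaxed molecules of the two sides at ωB97M-V/def2-TZVP//B3LYP-D3(BJ)/ma-def2-SVP (with p functions on hydrogen) in a conductor-like polarizable continuum model of water. As for the shape of the path, the path has a single stage, and its saddle point carries a single imaginary frequency of 350i cm-1.

Geometry comes next, with the bond that breaks. The optimised structures have a C8-C1 distance of 1.58 Å at the reactant end of the path and a C8-C1 distance of 2.31 Å at the transition state. The forecast of 2.10 Å for C8-C1 came out 0.21 Å too short.

The electronic structure of the saddle point needs a definition: by bond order is meant the Wiberg bond order in the IAO basis, by charge the IAO charge, at B3LYP-D3(BJ)/ma-def2-SVP (with p functions on hydrogen). Around the departing carbon, the calculation has a bond order of 0.20 for C8-C1 at the transition state, a bond order of 1.81 for O5-C8 and a bond order of 1.81 for C8-O7. On the nitro side stand a bond order of 1.27 for C1-N3, a bond order of 1.27 for N3-O4 and a bond order of 1.27 for N3-O10. The two carbons of the breaking bond carry these charges: for the carboxylate carbon, a charge of 0.52 e on C8 at the reactant end of the path and a charge of 0.63 e on C8 at the transition state; for the ring carbon, a charge of 0.01 e on C1 at the reactant end of the path and a charge of -0.08 e on C1 at the transition state. C8-C1 has made 77% of its change in bond order. On the position of the saddle point along the path, the blind forecast that the transition state would be central does not hold: this is a late transition state.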